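Start with the drawing: `CC(C)c1cc[c:7](-[c:1]2[n:2][o:3][c:4](=O)[o:9]2)o1>>CC(C)c1cc[c:7]([N:2]=[C:1]=[O:9])o1.O=[C:4]=[O:3]`. On the left, a five-membered ring holds C1, N2, O3, C4 and O9, and C4 carries a carbonyl oxygen. C1 bears a furan ring through C7, and C7 stands next to the furan oxygen. The isopropyl group sits on the other carbon beside that oxygen. Across the arrow, the C7-N2 bond forms, while C7-C1, N2-O3 and C4-O9 break. C1-O9 rises to a double bond, and O3-C4 rises to a double bond in the carbon dioxide that leaves.

The step drawn here, read from left to right, is a loss of carbon dioxide from a dioxazolone to an isocyanate (the Lossen type).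

The forecaster reasoned that the weak N2-O3 bond would be the trigger. The forecaster thought that the furan oxygen could donate into the shift of C7 and ease it. The isopropyl group should add a little more donation from its remote place. The forecaster judged that the barrier would depend on all the coupled bond changes. The forecaster reasoned that two weak bonds would be traded for carbon dioxide and strong cumulated double bonds. The whole step should release energy.

Now for a figure on the climb: here the level is ωB97M-V/def2-TZVP//B3LYP-D3(BJ)/def2-SVP in the gas phase, energies are told in electronic energy and a barrier is measured from the reactant at its lowest located minimum, save where something else is named. The calculation finds a 43.3 kcal/mol barrier in electronic energy above the reactant at its lowest located minimum at ωB97M-V/def2-TZVP//B3LYP-D3(BJ)/def2-SVP in the gas phase. The blind forecast of 32.0 kcal/mol for the barrier in electronic energy above the reactant at its lowest located minimum at ωB97M-V/def2-TZVP//B3LYP-D3(BJ)/def2-SVP in the gas phase lies 11.3 kcal/mol under the calculated value.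

Another starting point is available. The path opens at a minimum of its own, and from there the climb comes to a 42.6 kcal/mol barrier in electronic energy above the minimum at the reactant end of the path at ωB97M-V/def2-TZVP//B3LYP-D3(BJ)/def2-SVP in the gas phase.

Now the choice of method. Level after level on the same structures (the saddle point and the minima on both sides, from B3LYP-D3(BJ)/def2-SVP), the barrier in electronic energy above the reactant at its lowest located minimum in the gas phase reads 39.6 kcal/mol at B3LYP-D3(BJ)/def2-SVP, 50.2 kcal/mol at M06-2X/6-31G(d), 43.9 kcal/mol at PBE0-D3(BJ)/def2-TZVP, 44.1 kcal/mol at ωB97X-D/def2-TZVP and 43.3 kcal/mol at ωB97M-V/def2-TZVP. The level that made the geometries serves as the reference for three shifts. In electronic energy in the gas phase, the change from B3LYP-D3(BJ)/def2-SVP to M06-2X/6-31G(d)//B3LYP-D3(BJ)/def2-SVP raises the barrier, counted from the reactant at its lowest located minimum, by 10.6 kcal/mol. On the same footing, in electronic energy in the gas phase, the change from B3LYP-D3(BJ)/def2-SVP to PBE0-D3(BJ)/def2-TZVP//B3LYP-D3(BJ)/def2-SVP raises the barrier, counted from the reactant at its lowest located minimum, by 4.3 kcal/mol. Likewise, in electronic energy in the gas phase, the change from B3LYP-D3(BJ)/def2-SVP to ωB97X-D/def2-TZVP//B3LYP-D3(BJ)/def2-SVP raises the barrier, counted from the reactant at its lowest located minimum, by 4.5 kcal/mol.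

That leaves where the step leads. The path ends with a reaction energy that comes to -42.1 kcal/mol in electronic energy between the minima at the two ends of the path at ωB97M-V/def2-TZVP//B3LYP-D3(BJ)/def2-SVP in the gas phase. The same path shows a reaction energy that comes to -46.2 kcal/mol in electronic energy between the minima at the two ends of the path at B3LYP-D3(BJ)/def2-SVP in the gas phase. The two sides come to a reaction energy that comes to -39.2 kcal/mol in electronic energy between the separate, relaxed molecules of the two sides at ωB97M-V/def2-TZVP//B3LYP-D3(BJ)/def2-SVP in the gas phase. The blind forecast of -48.0 kcal/mol for the reaction energy in electronic energy between the separate, relaxed molecules of the two sides at ωB97M-V/def2-TZVP//B3LYP-D3(BJ)/def2-SVP in the gas phase lies 8.8 kcal/mol under the calculated value.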